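`C[C:4]([CH:2]=[CH2:1])=[CH2:5].O=C1N(C2CC2)C(=O)[CH:7]=[CH:3]1`

Look at the two structures with me, with nothing else in hand. The forecaster thought at once of a cycloaddition in which the two new bonds close in a single step. The forecaster reasoned that the two carbonyl groups next to the alkene should make that partner hungry for electrons. It reasoned that the methyl group would push some electron density into the four-carbon partner, so the reaction should be an easy one. What would that say about the height of the barrier? The forecaster expected that bringing two free molecules into one would cost a good deal in free energy, and it guessed the barrier with that penalty included. What about the two new bonds? The forecaster argued that the methyl group on C4 should make the two ends of its partner slightly unequal. It expected C1-C3 to be the shorter of the two at the saddle point, and it expected the difference to be small because the other partner is symmetric. How far along would the saddle point lie? The forecaster judged that the reaction should release much energy and that the forming bonds should still be long, so it guessed an early transition state.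

Now let us name things properly before you meet any number. In what follows, partner A is `[CH2:1]=[CH:2][C:4](=[CH2:5])C`, which bears C1, C2, C4 and C5, and partner B is `O=C1[CH:3]=[CH:7]C(=O)N1C1CC1`, which bears C3 and C7. You can read the bookkeeping straight from the drawings. C1-C3 forms and C5-C7 forms, and these are the only two new bonds. C1-C2 drops to a single bond, C4-C5 drops to a single bond, and C3-C7 drops to a single bond. C2-C4 rises to a double bond. The product has a new ring of six atoms that shares the C3-C7 edge with the imide ring of five atoms, and the cyclopropyl group stays on nitrogen untouched. At the saddle point the reacting atoms form a ring of six, and the approach studied is the exo one.

Where do the two new bonds stand at the saddle point? Take the end away from the methyl group to begin with. The optimised structure has C1-C3 at 2.31 Å at the transition state. The forecast of 2.22 Å for C1-C3 was 0.09 Å too short, which counts as a hit. Now the end next to C4, which carries the methyl group. There the geometry shows C5-C7 at 2.26 Å. For this second distance, the forecast of 2.28 Å for C5-C7 was 0.02 Å too long, which counts as a hit. You may want the two side by side: C5-C7 at the transition state, 2.26 Å, is shorter than C1-C3, 2.31 Å.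

How much bonding do these distances stand for? One convention is needed here: charges are IAO charges and bond orders are Wiberg bond orders in the IAO basis, at B3LYP-D3(BJ)/def2-SVP. With it in place, the bond order of C1-C3 at the transition state, 0.31, and that of C5-C7, 0.33, are about the same. The motion across the saddle point is a single imaginary frequency of 444i cm-1, and in it C1-C3 makes up 49% of the stretching of the two forming bonds in the imaginary mode. As for the course of the whole path, along the path C5-C7 and C1-C3 change together.

Does charge move between the two molecules on the way? It does: partner A has given up 0.15 e of charge at the transition state. The frontier orbitals point the same way, because the gap from the HOMO of partner A to the LUMO of partner B at B3LYP-D3(BJ)/def2-SVP, 3.6 eV, is smaller than the gap from the HOMO of partner B to the LUMO of partner A at B3LYP-D3(BJ)/def2-SVP, 6.3 eV.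

How far has the system come when it reaches the top? Counted over both new bonds, the two forming bonds have made 33% of their change in bond order on average at the transition state. On the position of the saddle point along the path, the blind forecast that the transition state would be early holds: the transition state is early.

That leaves the energy, and you need to know how it is counted: barriers are counted from the separated molecules; unless something else is named they are given in free energy (low modes after Grimme, 1 atm), in the gas phase, at B3LYP-D3(BJ)/def2-TZVP//B3LYP-D3(BJ)/def2-SVP. What lies on the far side? The product end gives a reaction energy in free energy (low modes after Grimme, 1 atm) between the separate, relaxed molecules of the two sides at B3LYP-D3(BJ)/def2-TZVP//B3LYP-D3(BJ)/def2-SVP in the gas phase that comes to -22.3 kcal/mol. And how high is the climb? The calculation finds a 26.7 kcal/mol barrier in free energy (low modes after Grimme, 1 atm) above the separated molecules at B3LYP-D3(BJ)/def2-TZVP//B3LYP-D3(BJ)/def2-SVP in the gas phase. Set against that number, the blind forecast of 25.5 kcal/mol for the barrier in free energy (low modes after Grimme, 1 atm) above the separated molecules at B3LYP-D3(BJ)/def2-TZVP//B3LYP-D3(BJ)/def2-SVP in the gas phase was 1.2 kcal/mol too low, which counts as a hit. For steps of this kind the more reliable ωB97M-V/def2-TZVP puts the reaction energy about 10 kcal/mol lower than B3LYP-D3(BJ)/def2-TZVP does, which would make it about -32 kcal/mol in free energy for this step.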